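What can be read off the drawings before any energy is known? In `[CH2:4]=[CH:7][O:6][C@@H:2]([CH:3]=[CH2:1])c1ccncc1` and in `[CH2:4]=[CH:7][O:6][C@H:2]([CH:3]=[CH2:1])OC(C)C`, a vinyl group sits on O6, and O6 is bonded to C2. C2 also bears a hydrogen and the vinyl unit C3=C1. One further group on C2 tells the two apart: a 4-pyridyl ring in the first, an isopropoxy group in the second. The step runs as `c1cc([C@@H:2]([O:6][CH:7]=[CH2:4])[CH:3]=[CH2:1])ccn1>>c1cc(/[CH:2]=[CH:3]/[CH2:1][CH2:4][CH:7]=[O:6])ccn1`, and the isopropoxy case is drawn in the same way, as `CC(C)O[C@H:2]([O:6][CH:7]=[CH2:4])[CH:3]=[CH2:1]>>CC(C)O/[CH:2]=[CH:3]/[CH2:1][CH2:4][CH:7]=[O:6]`. C4-C1 forms and O6-C2 breaks, with the reacting atoms in a chair ring of six atoms. The changed group therefore stands directly on an atom that loses a bond.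

What should such a group do there? The forecaster reasoned that C2 would carry a developing positive charge as O6-C2 stretched. It expected the isopropoxy oxygen to donate lone-pair density into that centre. It reasoned that the 4-pyridyl ring would conjugate with the new double bond but could not donate there. The forecaster expected the isopropoxy member to have the lower barrier, and it guessed a size for the gap.

Energies are given in electronic energy at ωB97M-V/def2-TZVP//B3LYP-D3(BJ)/def2-SVP in the gas phase, unless something else is named, and a barrier is counted from the reactant at its lowest located minimum. On the direction, the blind forecast that the isopropoxy member would have the lower barrier holds: the barrier in electronic energy above the reactant at its lowest located minimum at ωB97M-V/def2-TZVP//B3LYP-D3(BJ)/def2-SVP in the gas phase for the 4-pyridyl member, 30.8 kcal/mol, is higher than that for the isopropoxy member, 27.5 kcal/mol. The blind forecast of 3.0 kcal/mol for the gap by which the isopropoxy member would lie below the other, both barriers taken in electronic energy above the reactant at its lowest located minimum at ωB97M-V/def2-TZVP//B3LYP-D3(BJ)/def2-SVP in the gas phase, came out 0.3 kcal/mol too small, which counts as a hit.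

What does the group on C2 do to the barrier? In the calculation, the barrier in electronic energy above the reactant at its lowest located minimum at ωB97M-V/def2-TZVP//B3LYP-D3(BJ)/def2-SVP in the gas phase of the isopropoxy member lies 3.3 kcal/mol below that of the 4-pyridyl member. What does the geometry's own level give? The barrier in electronic energy above the reactant at its lowest located minimum at B3LYP-D3(BJ)/def2-SVP in the gas phase for the isopropoxy member, 21.0 kcal/mol, is lower than that for the 4-pyridyl member, 24.9 kcal/mol.

Next, what has to be known about each transition state? Charges are IAO charges and bond orders are Wiberg bond orders in the IAO basis, at B3LYP-D3(BJ)/def2-SVP. Where on the path does each one sit? The transition state is central in both members. The bond on the changed atom is O6-C2, and its partner in the step is the new bond C4-C1. How do these two stand against each other? At the transition state of the 4-pyridyl member, C4-C1 is less advanced than O6-C2, and at the transition state of the isopropoxy member, O6-C2 is further along than C4-C1. What of the overall progress of these two bonds, and of C1? The two members are about the same in the mean share of their change in bond order that the two forming and breaking bonds have made and the charge on C1, all at the transition state. How evenly do the bonds change? The synchronicity at the transition state of the isopropoxy member, 0.56, is smaller than that at the transition state of the 4-pyridyl member, 0.63.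

Where does each step end? The reaction energy in electronic energy between the separate, relaxed molecules of the two sides at ωB97M-V/def2-TZVP//B3LYP-D3(BJ)/def2-SVP in the gas phase for the 4-pyridyl member, -19.8 kcal/mol, is lower than that for the isopropoxy member, -16.4 kcal/mol.

That leaves the reacting atoms themselves. Take C2, the atom that bears the group: the charge on C2 at the transition state of the isopropoxy member, 0.21 e, is more positive than that at the transition state of the 4-pyridyl member, 0.01 e. Then C4, one end of the new bond: the charge on C4 at the transition state of the isopropoxy member, -0.35 e, is more negative than that at the transition state of the 4-pyridyl member, -0.32 e. And O6, the other end of the breaking bond: the charge on O6 at the transition state of the isopropoxy member, -0.49 e, is more negative than that at the transition state of the 4-pyridyl member, -0.43 e.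

Does the charge on O6 at the transition state go along with the barrier here?

In this pair the lower barrier in electronic energy above the reactant at its lowest located minimum at ωB97M-V/def2-TZVP//B3LYP-D3(BJ)/def2-SVP in the gas phase goes with the more negative charge on O6 at the transition state.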